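Which bonds have to be made in `O=c1o[cH:5][cH:7][cH:1][c:2]1F.C[C:3]#[C:8]c1ccccc1>>C[C:3]1=[C:8](c2ccccc2)[C@@H:5]2OC(=O)[C@@:2]1(F)[CH:1]=[CH:7]2`? Two, C2-C3 and C5-C8, and none has to break. You can read the rest off the drawing. C2 is the ring carbon that bears fluorine, C5 is the ring carbon bound to the ring oxygen, and C3 and C8 are the two carbons of the triple bond in `C[C:3]#[C:8]c1ccccc1`. There C3 bears a methyl group and C8 a phenyl group.

Now make one change: put a methoxy group on C8 in place of the phenyl group, and you have `C[C:3]#[C:8]OC`. The other molecule, `O=c1occcc1F`, stays as it is. Where does the change sit? Directly on C8, an atom that gains a bond. That leaves you two questions. What happens to the barrier? And what happens to each new bond at the transition state?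

One note on the energies: what follows is electronic energy at ωB97M-V/def2-TZVP on geometries from B3LYP-D3(BJ)/def2-SVP in the gas phase wherever nothing else is named, with each barrier counted from the separated molecules. In the calculation, from the methoxy member to the phenyl member the barrier in electronic energy above the separated molecules at ωB97M-V/def2-TZVP//B3LYP-D3(BJ)/def2-SVP in the gas phase goes up by 2.5 kcal/mol, from 19.0 kcal/mol to 21.5 kcal/mol.

Now look at each transition state. For the bonds and atoms, note that by bond order is meant the Wiberg bond order in the IAO basis, by charge the IAO charge, at B3LYP-D3(BJ)/def2-SVP. How far along is each member? The transition state is early in both members. The group stands on C8. The bond to ask about next is C5-C8. At the transition state of the methoxy member, C5-C8 is further along than C2-C3, and C5-C8 and C2-C3 are about equally far along at the transition state of the phenyl member. Across the pair, the two members are about the same in the share of its change in bond order that C5-C8 has made, the charge on C2 and the charge on C5, all at the transition state.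

Then comes the other new bond, C2-C3, which starts from C3, the neighbour of C8. Side by side, the share of its change in bond order that C2-C3 has made at the transition state of the phenyl member, 32%, is larger than that at the transition state of the methoxy member, 22%.

And the two carbons of the triple bond, what charge do they carry? The charge on C8 at the transition state of the phenyl member, -0.06 e, is more negative than that at the transition state of the methoxy member, 0.11 e, and the charge on C3 at the transition state of the phenyl member, -0.02 e, is more positive than that at the transition state of the methoxy member, -0.11 e.

Where does the step end? The reaction energy in electronic energy between the separate, relaxed molecules of the two sides at ωB97M-V/def2-TZVP//B3LYP-D3(BJ)/def2-SVP in the gas phase for the phenyl member, -39.7 kcal/mol, is higher than that for the methoxy member, -47.1 kcal/mol.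

Now the barriers once more, from the method that made the geometries: the barrier in electronic energy above the separated molecules at B3LYP-D3(BJ)/def2-SVP in the gas phase for the methoxy member, 14.8 kcal/mol, is lower than that for the phenyl member, 17.3 kcal/mol.

Does the share made by C2-C3 go along with the barrier here?

In this pair the lower barrier in electronic energy above the separated molecules at ωB97M-V/def2-TZVP//B3LYP-D3(BJ)/def2-SVP in the gas phase goes with the smaller share of its change in bond order that C2-C3 has made at the transition state.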